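What has to happen to the bonds in `CC[C@:6]1(c2ccccn2)[CH2:7][C:9](=O)[O:2]1>>CC[C:6](c1ccccn1)=[O:2].O=[C:9]=[CH2:7]`, and how high is the barrier of this step?

Two bonds have to break, C7-C6 and O2-C9, and two others, C7-C9 and C6-O2, rise to double bonds. As drawn, from left to right, this step is a [2+2] cycloreversion of a beta-lactone to a ketene and a carbonyl compound.

Let us go through the structures slowly. The reactant `CC[C@:6]1(c2ccccn2)[CH2:7][C:9](=O)[O:2]1` holds a four-membered ring made of C6, C7, C9 and O2. O2 is the ring oxygen, bonded to C6 on one side and to C9 on the other. C9 is a carbonyl carbon: besides its ring bonds to O2 and C7, it carries a double bond to an oxygen outside the ring. C7 is a methylene carbon with two hydrogens, bonded to C6 and C9. C6 carries no hydrogen. Its four bonds go to O2, to C7, to an ethyl group and to a pyridine ring, which is attached through the ring carbon next to the ring nitrogen. C6 is drawn as a stereocentre. The ethyl group and the pyridine ring have no bond on the list of changes.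

The four-membered ring gives two molecules. One is the ketone `CC[C:6](c1ccccn1)=[O:2]`: C6 now bears the ethyl group, the pyridine ring and O2 as its carbonyl oxygen, and the stereocentre is gone. The other is the ketene `O=[C:9]=[CH2:7]`: C9 bears two double bonds, one to C7 and one to the oxygen it carried from the start, and C7 keeps its two hydrogens.

On geometries from B3LYP-D3(BJ)/def2-SVP throughout: electronic energies in the gas phase, with barriers from the reactant at its lowest located minimum. This step's barrier is 48.3 kcal/mol at B3LYP-D3(BJ)/def2-SVP and 46.0 kcal/mol at B3LYP-D3(BJ)/def2-TZVP: it moves by -2.3 kcal/mol. Of its class 161 steps are computed alike: for them that move has a median of -2.7 kcal/mol, and eight of ten lie between -3.6 kcal/mol and -2.3 kcal/mol: this step lies at the upper edge of that span. In eight of ten or more of these steps the class's median, added to the barrier at B3LYP-D3(BJ)/def2-SVP, gave the barrier at B3LYP-D3(BJ)/def2-TZVP to within 0.9 kcal/mol: on a next step of the class computed alike allow for that much. Tried on this step: 45.6 kcal/mol expected, 46.0 kcal/mol found at B3LYP-D3(BJ)/def2-TZVP: off by 0.4 kcal/mol, inside the allowance. With the geometries unchanged, a better level, ωB97M-V/def2-TZVP, gives this step a barrier of 55.6 kcal/mol.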